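The question: how high is the barrier of this step, and what does that number depend on?

On the alkene `C[C:4](C)=[CH:2]C1CC1`, C4 carries two methyl groups and C2 carries a cyclopropyl group and one hydrogen. In the dipole `[CH:9]#[N+:6][CH2-:7]`, C9 carries one hydrogen and a triple bond to N6, which bears a formal positive charge, while C7 is a methylene end with a formal negative charge. The reaction as drawn is `[CH:9]#[N+:6][CH2-:7].C[C:4](C)=[CH:2]C1CC1>>C[C:4]1(C)[CH:9]=[N:6][CH2:7][C@@H:2]1C1CC1`. The step drawn here, read from left to right, is a 1,3-dipolar cycloaddition of a nitrile ylide to an alkene. Two bonds form: C9-C4 and C7-C2. C4-C2 drops to a single bond, and C9-N6 drops from a triple to a double bond. The product `CC1(C)C=NC[C@@H]1C1CC1` holds a five-membered ring.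

The forecaster reasoned that a nitrile ylide should add to a plain alkene over a low intrinsic barrier. It judged that this electron-rich alkene would match a nucleophilic dipole poorly. It expected compression at the gem-dimethyl carbon C4 to lift the barrier above that of an unsubstituted alkene. The cyclopropyl group on C2 was thought to matter less. The forecaster reasoned that the reaction energy should be dominated by two pi bonds becoming two carbon-carbon sigma bonds and by the loss of the ylide's charge separation. It judged that forming the quaternary centre at C4 should shave the energy released slightly from that of a bare alkene.

To fix the count: unless something else is named, barriers are counted from the separated molecules and given in electronic energy, in the gas phase, at ωB97M-V/def2-TZVP//B3LYP-D3(BJ)/def2-SVP. In the calculation, the climb to the saddle point comes out as a barrier of 11.4 kcal/mol at ωB97M-V/def2-TZVP//B3LYP-D3(BJ)/def2-SVP in the gas phase, in electronic energy, above the separated molecules. The blind forecast of 9.0 kcal/mol for the barrier in electronic energy above the separated molecules at ωB97M-V/def2-TZVP//B3LYP-D3(BJ)/def2-SVP in the gas phase lies 2.4 kcal/mol under the calculated value.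

The same saddle point carries other numbers in other kinds of energy. With zero-point energy comes a barrier of 12.6 kcal/mol at ωB97M-V/def2-TZVP//B3LYP-D3(BJ)/def2-SVP in the gas phase, in electronic energy with zero-point energy, above the separated molecules. Enthalpy gives a barrier of 12.0 kcal/mol at ωB97M-V/def2-TZVP//B3LYP-D3(BJ)/def2-SVP in the gas phase, in enthalpy, above the separated molecules. Free energy comes next, with a barrier of 24.6 kcal/mol at ωB97M-V/def2-TZVP//B3LYP-D3(BJ)/def2-SVP in the gas phase, in free energy (harmonic, 1 atm), above the separated molecules. The treatment of low modes after Grimme places each vibration's entropy between that of a harmonic oscillator and that of a free rotor, closer to the rotor the softer the vibration, and leaves zero-point energy and enthalpy harmonic. That treatment yields a barrier of 24.9 kcal/mol at ωB97M-V/def2-TZVP//B3LYP-D3(BJ)/def2-SVP in the gas phase, in free energy (low modes after Grimme, 1 atm), above the separated molecules. A change of standard state leads to a barrier of 22.7 kcal/mol at ωB97M-V/def2-TZVP//B3LYP-D3(BJ)/def2-SVP in the gas phase, in free energy (harmonic, 1 M), above the separated molecules. The low-mode treatment in that standard state stands at a barrier of 23.0 kcal/mol at ωB97M-V/def2-TZVP//B3LYP-D3(BJ)/def2-SVP in the gas phase, in free energy (low modes after Grimme, 1 M), above the separated molecules.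

The other starting point is the complex of the two partners. From there the climb amounts to a barrier of 15.4 kcal/mol at ωB97M-V/def2-TZVP//B3LYP-D3(BJ)/def2-SVP in the gas phase, in electronic energy, above the complex of the two partners. Free energy from the same start gives a barrier of 19.4 kcal/mol at ωB97M-V/def2-TZVP//B3LYP-D3(BJ)/def2-SVP in the gas phase, in free energy (harmonic, 1 atm), above the complex of the two partners. The low-mode treatment gives a barrier of 17.8 kcal/mol at ωB97M-V/def2-TZVP//B3LYP-D3(BJ)/def2-SVP in the gas phase, in free energy (low modes after Grimme, 1 atm), above the complex of the two partners. For the distance between the two starting points, counted from the complex of the two partners the barrier in electronic energy at B3LYP-D3(BJ)/def2-SVP in the gas phase is 4.8 kcal/mol higher than counted from the separated molecules. Keep basis-set superposition in mind: with a double-zeta basis, partners that sit close use each other's basis functions, so the complex and the saddle point both come out a few kcal/mol too low relative to the separated molecules.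

Now to where the step leads. The path has a -61.3 kcal/mol reaction energy at B3LYP-D3(BJ)/def2-SVP in the gas phase, in electronic energy, between the minima at the two ends of the path. The step also has a -69.8 kcal/mol reaction energy at ωB97M-V/def2-TZVP//B3LYP-D3(BJ)/def2-SVP in the gas phase, in electronic energy, between the minima at the two ends of the path. The calculation further holds a -74.4 kcal/mol reaction energy at ωB97M-V/def2-TZVP//B3LYP-D3(BJ)/def2-SVP in the gas phase, in electronic energy, between the separate, relaxed molecules of the two sides. The blind forecast of -63.0 kcal/mol for the reaction energy in electronic energy between the separate, relaxed molecules of the two sides at ωB97M-V/def2-TZVP//B3LYP-D3(BJ)/def2-SVP in the gas phase lies 11.4 kcal/mol over the calculated value.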